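Note to self, drawing first: in `[OH:5][CH2:8]C(F)F` the carbon C8 bears O5, which carries H5, along with H8, a second hydrogen and a difluoromethyl group. In `[CH2:9]=[N:7]c1cccc(F)c1` the nitrogen N7 bears a phenyl ring with fluorine meta to it, and C9 is a methylene end with two hydrogens, double-bonded to N7. The reaction as drawn: `FC(F)[CH2:8][OH:5].Fc1cccc([N:7]=[CH2:9])c1>>FC(F)[CH:8]=[O:5].Fc1cccc([NH:7][CH3:9])c1`. As drawn, from left to right, this step is an uncatalysed transfer of two hydrogens from an alcohol to an imine. The two hydrogens come from different atoms of the alcohol: O5-H5 breaks at the oxygen and H8-C8 breaks at the carbon. On the imine, H5-N7 forms at the nitrogen and H8-C9 forms at the carbon. C8-O5 rises to a double bond: `[O:5]=[CH:8]C(F)F` is an aldehyde, with C8 now bearing one hydrogen. C9-N7 drops to a single bond: `[CH3:9][NH:7]c1cccc(F)c1` is a secondary amine, with N7 now bearing the former H5 and C9 now a methyl carbon. The geometries come from B3LYP-D3(BJ)/def2-SVP; the barriers, electronic energies in the gas phase, count from the separated molecules. At B3LYP/def2-SVP this step's barrier is 22.1 kcal/mol, at B3LYP-D3(BJ)/def2-SVP 15.9 kcal/mol: a move by -6.2 kcal/mol. That move has a median of -6.4 kcal/mol in its class (188 steps computed alike) and runs from -7.8 kcal/mol to -5.1 kcal/mol in eight of ten: this step lies inside that span. Take the barrier at B3LYP/def2-SVP of a next step computed alike and add the median of its class; the barrier at B3LYP-D3(BJ)/def2-SVP should lie within 1.4 kcal/mol of that: of the steps counted, eight of ten or more bear that out. By themselves this step's two barriers differ by 6.2 kcal/mol; counting the median in, the sum is 15.7 kcal/mol, the distance 0.2 kcal/mol: within the allowance. The 188 steps counted do not include this step. This step's barrier is better taken from ωB97M-V/def2-TZVP, which on the same geometries gives 28.2 kcal/mol.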